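The question: in the step `C[Si](C)(C)C[C:1]1=[C:3](C)[CH2:6][C:9](=[O:8])[CH2:4]1>>C[Si](C)(C)C[C:1]([C:3](C)=[CH2:6])=[CH2:4].[C-:9]#[O+:8]`, which bonds are gone, which are new, and what stands at the reacting atoms? The carbonyl carbon C9 carries the oxygen O8 and lies between the two methylene carbons C4 and C6; C4 is bonded to C1, which bears a trimethylsilylmethyl group, and C6 is bonded to C3, which bears a methyl group. As drawn, from left to right, this step is a cheletropic loss of carbon monoxide from a cyclic ketone to a diene. The reactant `C[C:3]1=[C:1](C[Si](C)(C)C)[CH2:4][C:9](=[O:8])[CH2:6]1` is a five-membered cyclic ketone with one double bond in the ring. That ring double bond joins C1 to C3. Two molecules stand on the product side. One, `[CH2:6]=[C:3](C)[C:1](=[CH2:4])C[Si](C)(C)C`, is an open-chain diene whose two double bonds end in the methylene groups at C4 and C6. The other, `[C-:9]#[O+:8]`, is carbon monoxide, made up of C9 and O8, with a formal negative charge on C9 and a formal positive charge on O8. The bonds C4-C9 and C6-C9 break, and the ring opens. C4-C1 rises to a double bond and C3-C6 rises to a double bond, and C1-C3 drops to a single bond. C9-O8, drawn double in the ketone, is drawn triple in carbon monoxide. In the ketone C9 has three bonded partners, C4, C6 and O8; in carbon monoxide O8 is its only partner. The geometries come from B3LYP-D3(BJ)/def2-SVP and stay the same at both levels; by reaction energy is meant the difference between the separate, relaxed molecules of the two sides; the energies are electronic, in the gas phase. For this step the calculation gives a reaction energy of 32.8 kcal/mol at B3LYP-D3(BJ)/def2-SVP and of 26.4 kcal/mol at B3LYP-D3(BJ)/def2-TZVP: the reaction energy shifts by -6.4 kcal/mol. Within the class, over 454 counted steps, the shift has a median of -6.3 kcal/mol, eight of ten from -6.9 kcal/mol to -5.6 kcal/mol; this step is among those counted and lies inside that span. On a further step of the class, the class's rule gives that step's reaction energy at B3LYP-D3(BJ)/def2-TZVP as the one at B3LYP-D3(BJ)/def2-SVP less 6.3 kcal/mol, give or take 0.7 kcal/mol, as far as that span reaches from the median; the margin tells how well the one level can stand in for the other in this class, not how accurate either is. For this step the rule yields 32.8 kcal/mol less 6.3 kcal/mol, that is 26.5 kcal/mol; at B3LYP-D3(BJ)/def2-TZVP the calculation gives 26.4 kcal/mol, 0.1 kcal/mol away, inside the margin.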